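`CC(=O)/[CH:2]=[N+:8](\C)[CH2-:9].CO[C:6](C)=[CH2:3]`

The bonds to make are C2-C6 and C9-C3, and the drawing to read them from is `CC(=O)/[CH:2]=[N+:8](\C)[CH2-:9].CO[C:6](C)=[CH2:3]>>CO[C@:6]1(C)[C@@H:2](C(C)=O)[N:8](C)[CH2:9][CH2:3]1`. As drawn, from left to right, this step is a 1,3-dipolar cycloaddition of an azomethine ylide to an alkene. On the left, N8 carries a formal plus charge and a methyl group, C9 is a methylene end with a formal minus charge, and C2 holds the acetyl group. The other molecule is an alkene: C6 holds a methoxy group and a methyl group, and C3 is its methylene end. C2 joins C6, C9 joins C3, and C6-C3 and C2-N8 each drop to a single bond. The product as drawn is a five-membered ring with a neutral nitrogen in it.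

Anyone planning this reaction wants a figure for the climb, and the open questions are plain. How high is the saddle point? Counted from where? How far does that figure move when the method changes? The saddle point in the calculation is endo, with methyl as the reference group on the alkene, and has the acetyl carbonyl group s-cis to the reacting C2-N8 double bond.

Unless the sentence names something else, read every energy as electronic energy at ωB97M-V/def2-TZVP on geometries from B3LYP-D3(BJ)/def2-SVP in the gas phase and every barrier as measured from the separated molecules. This step faces a barrier of 9.6 kcal/mol in electronic energy above the separated molecules at ωB97M-V/def2-TZVP//B3LYP-D3(BJ)/def2-SVP in the gas phase. But the two molecules also form a complex at the reactant end of the path, and that minimum is a starting point of its own. From there the same saddle point carries a barrier of 16.0 kcal/mol in electronic energy above the complex of the two partners at ωB97M-V/def2-TZVP//B3LYP-D3(BJ)/def2-SVP in the gas phase. A chemist quoting this step has to say which zero is meant.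

How far apart do the two starting points lie with the method that built the geometries? Counted from the complex of the two partners the barrier in electronic energy at B3LYP-D3(BJ)/def2-SVP in the gas phase is 9.4 kcal/mol higher than counted from the separated molecules. Keep basis-set superposition in mind: with a double-zeta basis, partners that sit close use each other's basis functions, so the complex and the saddle point both come out a few kcal/mol too low relative to the separated molecules.

Now hold the structures fixed and change the method. What does each one make of the climb? In the calculation, on the geometries optimised at B3LYP-D3(BJ)/def2-SVP, the saddle point's and those of the minima on both sides, the barrier in electronic energy above the separated molecules in the gas phase comes to 4.1 kcal/mol at B3LYP-D3(BJ)/def2-SVP, 8.0 kcal/mol at M06-2X/6-311+G(d,p), 10.0 kcal/mol at M06-2X/def2-TZVP, 6.1 kcal/mol at ωB97X-D/def2-SVP and 9.6 kcal/mol at ωB97M-V/def2-TZVP. Taking the changes one at a time, going from B3LYP-D3(BJ)/def2-SVP to ωB97X-D/def2-SVP//B3LYP-D3(BJ)/def2-SVP, in electronic energy in the gas phase, raises the barrier, counted from the separated molecules, by 2.0 kcal/mol. Next, going from B3LYP-D3(BJ)/def2-SVP to M06-2X/6-311+G(d,p)//B3LYP-D3(BJ)/def2-SVP, in electronic energy in the gas phase, raises the barrier, counted from the separated molecules, by 3.9 kcal/mol, and going from B3LYP-D3(BJ)/def2-SVP to M06-2X/def2-TZVP//B3LYP-D3(BJ)/def2-SVP, in electronic energy in the gas phase, raises the barrier, counted from the separated molecules, by 5.9 kcal/mol.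

Where does the step lead, once the ring has closed? The path has a reaction energy that comes to -30.3 kcal/mol in electronic energy between the minima at the two ends of the path at B3LYP-D3(BJ)/def2-SVP in the gas phase. The step has a reaction energy that comes to -40.2 kcal/mol in electronic energy between the minima at the two ends of the path at ωB97M-V/def2-TZVP//B3LYP-D3(BJ)/def2-SVP in the gas phase.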